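`COc1ccc([C@:6]2(C)[CH2:1][CH:9]=[N:7]2)cc1`

Note to self, so I can pick this up again cold. Start with the ring as drawn: four atoms, C6, C1, C9 and N7. C6 holds a methyl group and a para-methoxyphenyl ring, and its other two bonds are ring bonds, one to C1 and one to N7. The methoxy group stands on the aryl ring opposite the point where that ring joins C6. C1 is a methylene, bonded to C6 and C9. C9 carries one hydrogen and is double-bonded to N7. N7 has only its two ring neighbours, C6 and C9, and carries no substituent.

The reaction as drawn: `COc1ccc([C@:6]2(C)[CH2:1][CH:9]=[N:7]2)cc1>>COc1ccc(/[C:6](C)=[N:7]\[CH:9]=[CH2:1])cc1`

As drawn, from left to right, this step is a four-electron ring opening of a 1-azetine.

Now compare the two sides atom by atom. C1-C6 breaks, and that is the one place where the ring opens. C1-C9 rises to a double bond. N7-C6 rises to a double bond. C9-N7 drops to a single bond. No new pair of atoms gets bonded. On the right-hand side, C6 still holds the methyl group and the aryl ring, N7 stands between C6 and C9 in an open chain, and C1 is a terminal methylene on C9.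

Conventions for the numbers: the level is B3LYP-D3(BJ)/def2-SVP in the gas phase and the energies are given in electronic energy, unless something else is named; a barrier is counted from the minimum at the reactant end of the path. Also, charges are IAO charges and bond orders are Wiberg bond orders in the IAO basis.

The bond to watch is C1-C6. What are its length and bond order on the climb, and what is the energy there? At 24% of the stretch of the path in which the bonds change the electronic energy at B3LYP-D3(BJ)/def2-SVP in the gas phase is 24.6 kcal/mol above the minimum at the reactant end of the path, with C1-C6 at 1.96 Å (bond order 0.78).

Where does the transition state lie? The transition state comes at 48% of the stretch of the path in which the bonds change. What are the length and bond order of C1-C6 there? At 48% of the stretch of the path in which the bonds change the electronic energy at B3LYP-D3(BJ)/def2-SVP in the gas phase is 32.7 kcal/mol above the minimum at the reactant end of the path, with C1-C6 at 2.18 Å (bond order 0.50). How does the calculation judge the position of this saddle point? Judged by how far the bond change has come at the transition state, 50% (under 40% early, over 60% late), the transition state is central; the per cent of the stretch says where it lies on the way, which is another measure.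

How high is the climb? It comes to a 32.7 kcal/mol barrier in electronic energy above the minimum at the reactant end of the path at B3LYP-D3(BJ)/def2-SVP in the gas phase, with a 37.4 kcal/mol barrier in electronic energy above the minimum at the reactant end of the path at ωB97M-V/def2-TZVP//B3LYP-D3(BJ)/def2-SVP in the gas phase beside it.

Where does C1-C6 reach the midpoint of its change? C1-C6 reaches half of its change at 48% of the stretch of the path in which the bonds change. Along the path the bonds change in one stage.

How much of C1-C6 remains on the product side of the transition state? At 96% of the stretch of the path in which the bonds change the electronic energy at B3LYP-D3(BJ)/def2-SVP in the gas phase is 15.9 kcal/mol above the minimum at the reactant end of the path, with C1-C6 at 2.56 Å (bond order 0.10).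

The point at 96% of that stretch is not the path's end: its energy stands 24.5 kcal/mol above the minimum at the product end of the path. The calculation gives a reaction energy of -8.6 kcal/mol in electronic energy between the minima at the two ends of the path at B3LYP-D3(BJ)/def2-SVP in the gas phase.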